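The two reactions compared here share one carbon skeleton and one set of changing bonds. In the hydroxy member, `C[CH:4](O)[C:3](=O)/[CH:5]=[CH:1]/N>>C[CH:4](O)[CH:1](N)[CH:5]=[C:3]=O`, the saturated carbon C4 carries a methyl group, a hydroxy group and one hydrogen. In the hydrogen member, `C[CH2:4][C:3](=O)/[CH:5]=[CH:1]/N>>C[CH2:4][C@@H:1](N)[CH:5]=[C:3]=O`, the hydroxy group is replaced by a second hydrogen, and nothing else differs. The varied group therefore sits directly on a reacting atom. C4 is bonded to the carbonyl carbon C3 in the reactant and to C1, the carbon that bears the amino group, in the product. As drawn, C4-C3 breaks and C4-C1 forms. The product holds a ketene unit at C3. At the saddle point the reacting atoms C4, C3, C5 and C1 form a ring of four atoms.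

The forecaster pictured C4 as a partly cationic centre while it bridges C3 and C1. It reasoned that the electron pair of the breaking bond would stay with C3. Whatever stabilises positive charge on C4 should then help the shift. The forecaster thought that an oxygen lone pair on the hydroxy group could donate into the migrating carbon, and that the additional substituent would support the charge as well. It argued that the same donation would weaken the bond from C4 to the carbonyl carbon in the reactant. It expected the hydroxy member to have the lower barrier, by a clear margin.

For the energies that follow, barriers are counted from the reactant as the data set optimised it on its own; unless something else is named they are given in electronic energy, in the gas phase, at B3LYP-D3/TZVP. The energies are the RGD1 data set's own, at B3LYP-D3/TZVP; the set assigned each saddle point to its reaction with a trained classifier and reports no path followed from any of them at a DFT level; bond orders and charges are ours, at B3LYP-D3(BJ)/def2-SVP on the data set's geometries. On the ranking of the two members, the blind forecast that the hydroxy member would have the lower barrier holds: the barrier in electronic energy at B3LYP-D3/TZVP in the gas phase (above the reactant as the data set optimised it on its own) for the hydroxy member, 69.8 kcal/mol, is lower than that for the hydrogen member, 73.1 kcal/mol. As for the size of the difference, the blind forecast of 4.0 kcal/mol for the gap by which the hydroxy member would lie below the other, both barriers taken in electronic energy at B3LYP-D3/TZVP in the gas phase (above the reactant as the data set optimised it on its own), came out 0.7 kcal/mol too large, which counts as a hit. Stated directly, the barrier in electronic energy at B3LYP-D3/TZVP in the gas phase (above the reactant as the data set optimised it on its own) of the hydroxy member lies 3.3 kcal/mol below that of the hydrogen member.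

The product side differs between the members as well: the reaction energy in electronic energy at B3LYP-D3/TZVP in the gas phase (between the molecules of the two sides, each as the data set optimised it on its own) for the hydroxy member, 15.0 kcal/mol, is lower than that for the hydrogen member, 17.6 kcal/mol. Regarding the position of the saddle point, the transition state is central in both members.

The two saddle points can now be set side by side, one bond at a time. The hydroxy group stands on C4, and the bond that C4 gives up is C4-C3. In the optimised structures, C4-C3 at the transition state of the hydroxy member, 2.18 Å, is longer than that bond at the transition state of the hydrogen member, 2.09 Å. The other bond to C4 is the new one to C1, and for it C4-C1 at the transition state of the hydrogen member, 2.26 Å, is shorter than that bond at the transition state of the hydroxy member, 2.32 Å. Within each member the two distances compare as follows: C4-C3 at the transition state of the hydroxy member, 2.18 Å, is shorter than C4-C1, 2.32 Å, and C4-C1 at the transition state of the hydrogen member, 2.26 Å, is longer than C4-C3, 2.09 Å.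

Charges on the reacting atoms complete the comparison; charges are IAO charges and bond orders are Wiberg bond orders in the IAO basis, at B3LYP-D3(BJ)/def2-SVP on the data set's geometries. At the migrating carbon, the charge on C4 at the transition state of the hydrogen member, -0.39 e, is more negative than that at the transition state of the hydroxy member, -0.03 e. These charges do not bear out the forecaster's picture of C4 as a partly cationic centre. At the receiving carbon, the charge on C1 at the transition state of the hydrogen member, 0.12 e, is more positive than that at the transition state of the hydroxy member, 0.09 e. The carbonyl carbon carries a charge of 0.36 e on C3 at the transition state of the hydroxy member, against a charge of 0.38 e on C3 at the transition state of the hydrogen member.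

Which distance at the saddle point goes with the barrier in this pair?

In this pair the lower barrier in electronic energy at B3LYP-D3/TZVP in the gas phase goes with the longer C4-C3 distance at the transition state.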